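`C/[N:3]=[CH:9]/[CH:1]=[C:2](/C(F)F)[O:5][SiH:7](C)C>>C[N:3](/[CH:9]=[CH:1]\[C:2](C(F)F)=[O:5])[SiH:7](C)C`

`CC/[C:2](=[CH:1]/[CH:9]=[N:3]/C)[O:5][SiH:7](C)C>>CC[C:2](/[CH:1]=[CH:9]\[N:3](C)[SiH:7](C)C)=[O:5]`

Read from left to right, both reactions drawn here are of one class: each is a 1,5-shift of a silyl group from oxygen to nitrogen.

Both reactions share the same chain of reacting atoms and the same migrating silyl group. In the difluoromethyl member and the ethyl member alike, the chain runs N3, C9, C1, C2, O5. A methyl group stands on N3, N3 is double-bonded to C9, C9 is joined by a single bond to C1, C1 is double-bonded to C2, and C2 holds O5. O5 carries the silyl group, whose silicon, Si7, bears one hydrogen and two methyl groups. Each starting molecule is a silyl enol ether joined to an imine. In both reactions, the N3-Si7 bond forms and the O5-Si7 bond breaks. Along the chain, C2-O5 rises to a double bond, C1-C2 drops to a single bond, C9-C1 rises to a double bond and N3-C9 drops to a single bond. The one change between the members is the group on C2: difluoromethyl in the difluoromethyl member, ethyl in the ethyl member. C2 is an atom that neither forms nor breaks a bond here, and it stands right next to O5, which parts from Si7. Each product is a ketone at C2 that also holds an enamine, with the silyl group now on N3.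

A gap is called only where it is larger than 1.0 kcal/mol; every barrier below is an electronic energy in the gas phase; both levels use one set of geometries, optimised at B3LYP-D3(BJ)/def2-SVP; a barrier means, for both members, the height above the reactant at its lowest located minimum.

The barriers at M06-2X/def2-TZVP are 6.2 kcal/mol for the difluoromethyl member and 3.8 kcal/mol for the ethyl member, a gap of 2.4 kcal/mol with the ethyl member as the lower.

At ωB97M-V/def2-TZVP one finds a barrier of 4.9 kcal/mol for the difluoromethyl member and of 3.0 kcal/mol for the ethyl member, a gap of 1.9 kcal/mol with the ethyl member as the lower.

With the change of level the difluoromethyl member's barrier moves by -1.3 kcal/mol and the ethyl member's by -0.8 kcal/mol; the ethyl member's barrier less the difluoromethyl member's makes a gap of -2.4 kcal/mol before the change and of -1.9 kcal/mol after, a move of 0.5 kcal/mol.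

For the 72 pairs counted in this class, which 62 reactions make up, 1.3 kcal/mol is the median size of a barrier's move and 0.4 kcal/mol that of a gap's; eight of ten gaps move by 0.7 kcal/mol or less; the order that is called at M06-2X/def2-TZVP, in 51 pairs, stands at ωB97M-V/def2-TZVP in 50, is turned round in none and is too close to call in 1; the count takes in this pair too.

Turning to a further pair of the class, the gap at ωB97M-V/def2-TZVP is usually found within 0.7 kcal/mol of the gap at M06-2X/def2-TZVP; a barrier by itself moves by 1.3 kcal/mol in the median, at least twice as far as a gap (0.4 kcal/mol); what is counted is what the change of level does to a pair's gap, not the error of either level.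

The gap of this pair moves by 0.5 kcal/mol, which lies within the 0.7 kcal/mol that covers eight cases of ten; and the order stands: the lower barrier is the ethyl member's at M06-2X/def2-TZVP and at ωB97M-V/def2-TZVP.

How often such an estimate holds was counted on some computed cases of the class; for further cases it may hold less often.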